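`OC[C:6]([CH2:9][CH2:2][CH:1]=[CH2:5])=[CH2:7]`

Start with the bonds. C5-C7 forms. C2-C9 breaks. That is one new carbon-carbon bond and one that is lost. I write the whole step out to keep the labels straight: `OC[C:6]([CH2:9][CH2:2][CH:1]=[CH2:5])=[CH2:7]>>OC[C:6](=[CH2:9])[CH2:7][CH2:5][CH:1]=[CH2:2]`.

Now the bonds around them. C1-C2 rises to a double bond. C9-C6 rises to a double bond. C5-C1 drops to a single bond. C6-C7 drops to a single bond. Good, every carbon keeps its valence.

What do I get? The reactant is `C=CCCC(=C)CO`. The product is `C=CCCC(=C)CO`. The same molecule, with the carbons in new places. The hydroxymethyl group stays on C6 throughout and takes no part in the bond changes.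

What does the saddle point look like? The reacting atoms C1, C2, C9, C6, C7 and C5 form a ring of six atoms there, and its shape is a boat. That geometry, and the minima on both sides, were optimised at B3LYP-D3(BJ)/def2-SVP in the gas phase. The other levels are single points on those structures.

Now I need energies, and a convention for them: unless something else is named, an energy here is an electronic energy at B3LYP-D3(BJ)/def2-SVP in the gas phase, and a barrier is counted from the reactant at its lowest located minimum.

My questions are these. How high is the barrier? How much does the number depend on the level that I name with it? I take the shifts and then the barriers themselves.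

I begin with one change of level: in electronic energy in the gas phase, the change from B3LYP-D3(BJ)/def2-SVP to M06-2X/6-31G(d)//B3LYP-D3(BJ)/def2-SVP raises the barrier, counted from the reactant at its lowest located minimum, by 4.6 kcal/mol.

Then the other one: in electronic energy in the gas phase, the change from B3LYP-D3(BJ)/def2-SVP to ωB97M-V/def2-TZVP//B3LYP-D3(BJ)/def2-SVP raises the barrier, counted from the reactant at its lowest located minimum, by 6.3 kcal/mol.

Now the barriers, in the same order of levels. For the geometry's own level the calculation finds a barrier of 38.7 kcal/mol in electronic energy above the reactant at its lowest located minimum at B3LYP-D3(BJ)/def2-SVP in the gas phase.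

The next single point yields a barrier of 43.3 kcal/mol in electronic energy above the reactant at its lowest located minimum at M06-2X/6-31G(d)//B3LYP-D3(BJ)/def2-SVP in the gas phase.

The remaining single point comes out as a barrier of 45.0 kcal/mol in electronic energy above the reactant at its lowest located minimum at ωB97M-V/def2-TZVP//B3LYP-D3(BJ)/def2-SVP in the gas phase.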